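`C[C:6]1=[C:1](C(F)(F)F)[C@H:10]2[C:4](C(F)(F)F)=[CH:3][C@@H:11]1[C:7](=O)[O:8]2>>O=[C:7]=[O:8].C[c:6]1[cH:11][cH:3][c:4](C(F)(F)F)[cH:10][c:1]1C(F)(F)F`

`CS[C:1]1=[C:6](C)[C@@H:11]2[C:7](=O)[O:8][C@H:10]1[C:4](C(F)(F)F)=[CH:3]2>>O=[C:7]=[O:8].CS[c:1]1[cH:10][c:4](C(F)(F)F)[cH:3][cH:11][c:6]1C`

Taken from left to right as drawn, each of the two reactions is a retro-Diels-Alder loss of carbon dioxide from the bicyclic adduct of a 2-pyrone and an alkyne.

Common to both: the left-hand side is a single bicyclic molecule. Bridgeheads C10 and C11 each carry a hydrogen, and three bridges link them: C1 and C6 joined by a double bond, C3 and C4 joined by a double bond, and the ester bridge of O8 and C7, with a carbonyl oxygen on C7. C6 carries a methyl group and C4 a trifluoromethyl group. The right-hand side has two molecules: carbon dioxide, made of C7, O8 and the carbonyl oxygen, and a benzene ring of C1, C6, C11, C3, C4 and C10.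

C11-C7 and C10-O8 break, so O8 and C7 stand apart from the ring. O8-C7 rises to a double bond. Around the ring, C11-C3, C11-C6, C4-C10 and C10-C1, single on the left, gain double-bond character. C3-C4 and C6-C1, double on the left, are ring bonds of the benzene on the right.

The one changed group stands on C1: in the trifluoromethyl member a second trifluoromethyl group, in the methylthio member a methylthio group, bound through sulfur. On the left, C1 is a carbon of the double bond to C6 and is bonded to C10, so the group sits next to C10, one end of the broken C10-O8 bond. C11, at the other broken bond, lies two ring bonds from C1 through C6. On the right, the group is on the ring at C1, between C6 and C10.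

Gas phase and electronic energy are common to the four reaction energies; the structures of reactants and products were optimised once, at B3LYP-D3(BJ)/def2-SVP, and both levels use them; lower means further towards the negative; at 1.0 kcal/mol or less apart, two reaction energies are too close to call; either member's reaction energy is a difference between the separate, relaxed molecules of the two sides: right-hand side less left-hand side.

The trifluoromethyl member has a reaction energy of -51.9 kcal/mol at B3LYP/def2-SVP, the methylthio member one of -51.0 kcal/mol: a difference of 0.9 kcal/mol, too close to call.

At B3LYP-D3(BJ)/def2-SVP, -46.3 kcal/mol is computed as the reaction energy of the trifluoromethyl member, -44.9 kcal/mol as that of the methylthio member: a difference of 1.4 kcal/mol, and the trifluoromethyl member lies lower.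

On paper, the methylthio member's reaction forwards and the trifluoromethyl member's backwards add up to an exchange, whose energy is the methylthio member's reaction energy less the trifluoromethyl member's.

The trifluoromethyl member's reaction energy shifts by +5.6 kcal/mol between B3LYP/def2-SVP and B3LYP-D3(BJ)/def2-SVP; the methylthio member's shifts by +6.1 kcal/mol; the difference was +0.9 kcal/mol and becomes +1.4 kcal/mol: a change of 0.5 kcal/mol.

For 329 counted pairs from 247 reactions of the class, the median sizes are 5.8 kcal/mol for the shift of a reaction energy and 0.2 kcal/mol for the change of a difference; in eight pairs out of ten the change stays at 0.4 kcal/mol or less; ranking is possible at B3LYP/def2-SVP for 251 pairs: at B3LYP-D3(BJ)/def2-SVP the ranking comes out the same in 239, opposite in none, too close to call in 12; this pair is one of the pairs counted for the class.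

For one more pair from the class, the difference at B3LYP/def2-SVP is kept as the estimate at B3LYP-D3(BJ)/def2-SVP, with 0.4 kcal/mol either way covering eight cases out of ten; of the 251 ranked pairs the ranking survives in 239; for a single reaction energy the median shift is 5.8 kcal/mol: at least twice a difference's 0.2 kcal/mol; the counts compare one setting with the other and give no verdict on either level.

For this pair the rule is off by 0.5 kcal/mol, a miss outside the 0.4 kcal/mol that covers eight pairs in ten; and a ranking is possible at B3LYP-D3(BJ)/def2-SVP (the trifluoromethyl member lower) but not at B3LYP/def2-SVP.

How often such an estimate holds was counted on some computed cases of the class; for further cases it may hold less often.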